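`Br[c:3]1o[cH:9][cH:6][cH:7]1.N#C[C:2](C#N)=[CH2:4]`

The question is what exchanging the bromo group on C3 of a furan for an ethyl group does to the barrier of its cycloaddition with `[CH2:4]=[C:2](C#N)C#N`, and what the transition state of each member looks like.

The two furans are `Br[c:3]1[cH:7][cH:6][cH:9]o1` and `CC[c:3]1[cH:7][cH:6][cH:9]o1`, and they differ only in the group on C3. C3 is a ring carbon beside the ring oxygen, and it gains a bond in this step. The changed group sits directly on a reacting atom. The other ring carbon beside the oxygen is C9. The alkene offers its methylene end C4 and its carbon C2, which bears both cyano groups. Two bonds form, C3-C4 and C9-C2, and C4-C2 drops to a single bond.

The forecaster expected the two cyano groups on C2 to make the alkene strongly electron-poor, and it reasoned that the reaction should go faster the richer the furan is in electrons. The forecaster reasoned that a group on C3 would be felt directly at a reacting center. The forecaster thought the ethyl group a weak donor that would raise the filled orbital of the furan. The forecaster argued that the bromo group would pull electron density through the sigma bond and that its lone pairs would give back only weakly. The forecaster concluded that the ethyl member should have the lower barrier, and it judged that the gap would be typical of swapping a weak donor for a weak acceptor at a diene terminus.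

The level is ωB97M-V/def2-TZVP//B3LYP-D3(BJ)/def2-SVP in the gas phase and the energies are given in electronic energy, unless something else is named; a barrier is counted from the separated molecules. The blind forecast that the ethyl member would have the lower barrier holds: the barrier in electronic energy above the separated molecules at ωB97M-V/def2-TZVP//B3LYP-D3(BJ)/def2-SVP in the gas phase for the ethyl member, 10.7 kcal/mol, is lower than that for the bromo member, 13.1 kcal/mol. As to the size of the gap, the blind forecast of 2.0 kcal/mol for the gap by which the ethyl member would lie below the other, both barriers taken in electronic energy above the separated molecules at ωB97M-V/def2-TZVP//B3LYP-D3(BJ)/def2-SVP in the gas phase, came out 0.4 kcal/mol too small, which counts as a hit. Going from the ethyl group to the bromo group on C3, the barrier in electronic energy above the separated molecules at ωB97M-V/def2-TZVP//B3LYP-D3(BJ)/def2-SVP in the gas phase of the bromo member lies 2.4 kcal/mol above that of the ethyl member.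

Now the transition states, where the reacting atoms C3, C4, C2, C9, C6 and C7 form a ring of six atoms. The changed group stands on C3. The bond to look at now is C3-C4, the one that C3 gains, and then C9-C2 at the other carbon beside the oxygen. In the optimised structures, C3-C4 at the transition state of the bromo member, 1.87 Å, is shorter than C9-C2, 2.57 Å, and C3-C4 at the transition state of the ethyl member, 1.85 Å, is shorter than C9-C2, 2.57 Å.

The bond orders are of Wiberg's kind, in the IAO basis, at B3LYP-D3(BJ)/def2-SVP. Asked how far each bond has come, the calculation answers that at the transition state of the bromo member, C9-C2 is less advanced than C3-C4, and at the transition state of the ethyl member, C9-C2 is less advanced than C3-C4. Placed beside each other, the two members are about the same in the C3-C4 distance, the C9-C2 distance, the share of its change in bond order that C3-C4 has made and the share of its change in bond order that C9-C2 has made, all at the transition state. As for the position of the saddle point on the path, the transition state is central in both members.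

The step ends at the bridged products `N#CC1(C#N)C[C@]2(Br)C=C[C@H]1O2` and `CC[C@]12C=C[C@H](O1)C(C#N)(C#N)C2`, and for these the reaction energy in electronic energy between the separate, relaxed molecules of the two sides at ωB97M-V/def2-TZVP//B3LYP-D3(BJ)/def2-SVP in the gas phase for the ethyl member, -15.1 kcal/mol, and that for the bromo member, -15.4 kcal/mol, are about the same. Back at the barriers, for the level of the geometries, the barrier in electronic energy above the separated molecules at B3LYP-D3(BJ)/def2-SVP in the gas phase for the bromo member, 8.8 kcal/mol, is higher than that for the ethyl member, 6.6 kcal/mol.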